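`C[OH:1].NC(=O)[N:5]=[O:6]`

In step 1 N5-O1 and O6-H1 form and O1-H1 breaks. What this leaves behind is a single molecule in place of two, and the drawings show how. The reactants are methanol, `CO`, and a nitroso compound whose nitrogen carries a carboxamide group, `NC(=O)N=O`. With labels they read `[OH:1][CH3:8]` and `N[C:7](=O)[N:5]=[O:6]`. O1 is the hydroxyl oxygen of methanol, bonded to H1 and to the methyl carbon C8. N5 is the nitroso nitrogen, drawn with a double bond to O6 and a single bond to the carbonyl carbon C7. The product is `CON(O)C(N)=O`, with labels `N[C:7](=O)[N:5]([OH:6])[O:1][CH3:8]`. In it N5 has three single bonds: one to the methoxy oxygen O1, one to the hydroxyl oxygen O6 and one to C7. The former H1 sits on O6, and O1 holds the methyl group and N5. Between the two drawings N5-O6 drops to a single bond. The elements of the alcohol have thus been placed on the two atoms of the nitroso group, the oxygen on the nitrogen and the hydrogen on the oxygen. The carboxamide group is drawn alike on both sides.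

At the transition state the reacting atoms N5, O1, H1 and O6 form a ring of four atoms. How far has each changing bond come in that ring? The measures need a word beforehand: the charges are IAO charges and the bond orders are of Wiberg's kind, in the IAO basis, at B3LYP-D3(BJ)/def2-SVP on the data set's geometries. The optimised saddle point has N5-O1 at 1.67 Å and O6-H1 at 1.32 Å and O1-H1 at 1.17 Å at the saddle point of step 1. Expressed as bond orders, it shows an N5-O1 bond order of 0.72, an O6-H1 bond order of 0.37 and an O1-H1 bond order of 0.48. The nitroso bond itself comes out with an N5-O6 bond order of 1.18.

How high does this ring of reacting atoms lie? A barrier counts from the side before its step, each molecule optimised on its own; all energies are electronic energies, without zero-point or thermal corrections, at B3LYP-D3/TZVP in the gas phase. From the RGD1 data set come the energies, at B3LYP-D3/TZVP; from us the bond orders and charges, at B3LYP-D3(BJ)/def2-SVP on its geometries; the set tied each saddle point to its reaction by a trained classifier and reports no path followed from any of them at a DFT level. The addition is computed to have a barrier of 38.0 kcal/mol for step 1. Its two sides are set apart by a reaction energy of -3.1 kcal/mol for step 1.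

The adduct is also the reactant of a further entry, and the labels are carried over into it. Which of several like atoms carries a label into the next step is our convention, no finding; otherwise an atom keeps its label throughout. In step 2 C8-N5 forms and C8-O1 breaks. The drawings again allow a plain reading. In the reactant, `N[C:7](=O)[N:5]([OH:6])[O:1][CH3:8]`, the methyl carbon C8 hangs on O1, and O1 is itself bonded to N5. In the product, `C[N+]([O-])(O)C(N)=O`, with labels `N[C:7](=O)[N+:5]([OH:6])([O-:1])[CH3:8]`, the methyl carbon is bonded to N5, and O1 has N5 as its only partner. N5 there has four single bonds, to C8, O1, O6 and C7, and is drawn with a formal positive charge. O1 is drawn with a formal negative charge. The hydroxyl group on N5 and the carboxamide group are drawn alike on both sides. The atoms are those of the adduct, so the two structures are isomers, and the methyl group sits on one or the other of two neighbouring atoms.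

How is the methyl carbon held between these two neighbours at the saddle point? There the optimised geometry has C8-N5 at 1.85 Å and C8-O1 at 1.94 Å at the saddle point of step 2. In terms of bond order the methyl carbon is given a C8-N5 bond order of 0.46 and a C8-O1 bond order of 0.37. The bond from N5 to the carbonyl carbon is drawn single on both sides, and the calculation assigns it an N5-C7 bond order of 0.93. The methyl shift carries a barrier of 69.5 kcal/mol for step 2. It comes with a reaction energy of 2.7 kcal/mol for step 2. Read in the other direction, it has a reverse barrier of 66.9 kcal/mol for step 2. From the first structure to the last, by the labels: N5-O1, O6-H1 and C8-N5 are there at the end and were not at the start; O1-H1 and C8-O1 were there at the start and are not at the end.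

What does the profile look like when the two steps are laid end to end? This chain is our joining of separate entries of the data set: one entry's product is the next entry's reactant, and its energies in the two entries agree within 0.05 kcal/mol. Whether a molecule would take this road is not something that the numbers say. On the common scale one finds the product of step 1 lying 3.1 kcal/mol below the starting molecules. As to the two directions at that molecule: from the product of step 1 it is 41.1 kcal/mol back over step 1's saddle point and 69.5 kcal/mol on over step 2's: the way back is the lower one. For the position of the second saddle point: step 2's barrier, 69.5 kcal/mol, is counted from the product of step 1, which lies 3.1 kcal/mol below the starting molecules: so the saddle point of step 2 lies 66.4 kcal/mol above the starting molecules. With the two steps set side by side, the largest barrier, 69.5 kcal/mol, is step 2's, and no rise to a later saddle point is larger: judged by electronic energy, step 2 is the slowest step of this chain. On the top of the profile, no point of this chain lies higher than the saddle point of step 2, 66.4 kcal/mol above the starting molecules. Finally, this chain ends about level with the starting molecules: the two differ by 0.4 kcal/mol.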